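A: How high is the barrier for this step?

B: Start at the drawing. `[Rh+2:2]<-1<-2<-3<-4([O:6]C(C)=[O:5])(<-[cH]5[cH]4[cH-]1[cH]3[cH]52)<-[n:1]1cnc(cc1-c1[cH:4]cco1)OCc1ccc(OC)cc1>>[Rh+2:2]<-1<-2<-3<-45(<-[O:6]=C(C)[OH:5])(<-[n:1]6cnc(OCc7ccc(cc7)OC)cc6-c6occ[c:4]56)<-[cH]5[cH-]1[cH]2[cH]3[cH]54` The step is a metalation of an aromatic carbon by rhodium, with the proton passed to a bound carboxylate.

A: Where do the figures in this account come from?

B: Both energies and geometries stem from a neural network potential, OrbMol v2.

A: Which bonds change in the step?

B: By the drawing, Rh2-C4 and H4-O5 form, and C4-H4 breaks.

A: And what does the metal carry at the outset?

B: At the start Rh2 holds cyclopentadienyl and acetate. The acetate sits on Rh2 through O6 alone, and the pyrimidine ring sits on the metal through N1. That ring carries a furan on the carbon beside N1 and a methoxybenzyl ether on the carbon opposite N1. C4 is the furan carbon next to that link, and it bears H4. At the start C4 is within reach of Rh2, a contact that is not drawn.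

A: What charge does the complex carry?

B: The whole is a cation with one charge, computed without a counterion. In the final form, Rh2 holds N1 and C4 in one chelate ring, and acetic acid stays on the metal through its carbonyl oxygen O6. This is a single step of the cycle, from a complex taken as formed.

A: What did the forecast say?

B: The forecaster saw the kind of step, the drawing and a short note on the start, and no number. It reasoned that a cationic rhodium centre under an unsubstituted cyclopentadienyl ring was strongly electrophilic and less crowded than under a permethylated ring, and that N1 already placed the furan C4-H4 bond against Rh2 while O5 waited near H4. With the start this pre-organised and the cost of bringing the fragments together already paid, it judged that little reorganisation remained. The electron-rich C4 looked ready to donate to the metal as the proton moved to the basic oxygen, which pointed to a small barrier. At the saddle point it pictured the bond from metal to carbon as nearly formed, only slightly longer than in the final form, with the bond from carbon to hydrogen clearly stretched and the proton not yet fully across. For the end it counted a strong bond from rhodium to the furyl carbon and acetic acid kept on the cationic metal through O6, and it called the step moderately downhill.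

A: And the calculation?

B: OrbMol v2 was fitted to ωB97M-V/def2-TZVPD; a small network trained at this level on like steps corrected its electronic energies.

A: On which scale do those energies sit?

B: Gas-phase electronic energy is meant, counted from the starting minimum. To answer your opening question, the step takes a climb of 7.7 kcal/mol to the saddle point. The barrier rests on one starting conformer. The barrier starts from the form with one free carboxylate arm, not from the chelate. The guess for the barrier, 7.0 kcal/mol, was 0.7 kcal/mol too low.

A: And the energy of the whole step?

B: Counted from the start, the final form is 11.0 kcal/mol lower. The guess of -7.0 kcal/mol for the end minus the start lay 4.0 kcal/mol too high. The final form faces a barrier of 18.7 kcal/mol for the way back. The electronic energies include no zero-point energy, and a hydrogen moves in this step.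

A: What does the geometry give?

B: Rh2-C4 reads 2.19 Å in the transition state, against 2.48 Å before the step and 2.02 Å after the step. On Rh2-C4 at the saddle the forecaster named 2.14 Å, which is 0.05 Å too short. Before the step C4-H4 is 1.08 Å, at the saddle point 1.29 Å. On C4-H4 in the transition state the forecaster named 1.32 Å, which is 0.03 Å too long. H4-O5 passes from 1.35 Å at the transition state to 0.98 Å after the step. The angle C4-H4-O5 is 170° at the saddle point. Rh2-O6 is 2.03 Å before the step, 2.06 Å at the saddle point and 2.14 Å after the step. Before the step Rh2-N1 is 2.10 Å, at the transition state 2.10 Å, after the step 2.11 Å. The angle N1-Rh2-C4 is 79° in the transition state and 79° after the step. The angle O6-Rh2-C4 is 99° at the transition state.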